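`c1coc([C:4]#[CH:7])n1.C[S:6][OH:8]`

The bonds to be made are C4-H8 and C7-S6, and the bond to be broken is O8-H8, in the step drawn as `c1coc([C:4]#[CH:7])n1.C[S:6][OH:8]>>C[S@:6](/[CH:7]=[CH:4]/c1ncco1)=[O:8]`.

As drawn, from left to right, this step is a syn addition of a sulfenic acid to an alkyne over five centres, giving the vinyl sulfoxide.

The alkyne partner is an oxazole, a five-membered ring with one oxygen and one nitrogen, whose carbon between those two heteroatoms carries the ethynyl group. Within that group, C4 is the carbon attached to the ring and C7 is the terminal carbon, which bears one hydrogen. In the sulfenic acid, S6 carries a methyl group, and its oxygen O8 carries H8. The product is one molecule that holds every atom of both partners. C7-S6 joins the terminal carbon to sulfur, and C4-H8 places the acid's hydrogen on the ring-bearing carbon. O8-H8 is lost, which leaves O8 attached to S6 alone. C4-C7, a triple bond in the alkyne, is drawn as a double bond in the product, and the bond between sulfur and oxygen, single in the acid, is drawn double there. Across C4-C7 the drawing puts S6 and the oxazole ring on opposite sides, with H8 and S6 on one side. S6 is a stereocentre in the product, and the drawing gives it one configuration.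

The class is one in which two molecules become one; the level is B3LYP-D3(BJ)/def2-SVP in the gas phase, for geometries and harmonic frequencies too; each reaction energy is the difference between the separate, relaxed molecules of the two sides: what the product side has, less what the reactant side has; 298.15 K, every species an ideal gas at 1 atm. The electronic reaction energy of this step, -31.1 kcal/mol, becomes -16.1 kcal/mol in free energy: the correction amounts to +15.0 kcal/mol. By itself the entropy term is +12.9 kcal/mol: of two molecules' translation and rotation only one molecule's is left in the product; the remaining +2.1 kcal/mol of the correction comes from zero-point energy and thermal enthalpy. Leaving the class aside and counting all 22,021 computed steps in which two molecules become one, none larger than 28 non-hydrogen atoms, the corrections have their median at +18.1 kcal/mol; +16.1 kcal/mol to +19.7 kcal/mol holds four in five; so a step of no known class is estimated by its electronic reaction energy plus 18.1 kcal/mol, with 2.0 kcal/mol as the margin. That margin comes from the classes counted, most of them cycloadditions, and does not hold for every class: many steps that join two molecules add only about 15 kcal/mol. Within the class, over 289 counted steps, the correction has its median at +15.2 kcal/mol; +14.0 kcal/mol to +16.5 kcal/mol holds four of five; the step told here stands inside that range. With the class known, add 15.2 kcal/mol to a further step's electronic reaction energy to get the one in free energy, with a margin of 1.3 kcal/mol, that range's farthest reach from its median; what the margin covers is the correction's spread, not the error of a reaction energy. For this step the count of molecules alone leads to -13.0 kcal/mol, the calculation to -16.1 kcal/mol: a gap of 3.1 kcal/mol, outside the count's margin of 2.0 kcal/mol. The class's rule on this step: -31.1 kcal/mol plus 15.2 kcal/mol gives -15.9 kcal/mol, 0.2 kcal/mol from the computed -16.1 kcal/mol, inside the class's margin of 1.3 kcal/mol; on this step the class's rule is the closer of the two.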